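The reactant `COC[CH2:7][O:1][CH2:3][CH3:4]` is an open chain with two ether oxygens. O1 is bonded to C3 on one side and to C7 on the other. C3 is a methylene carbon that carries the terminal methyl carbon C4, and H4 is one of the hydrogens on C4. C7 is a methylene carbon too; H7 sits on it, and its other neighbour is the methylene carbon that bears the methoxy group. That methoxy end takes no part in the bond changes.

The products are `[CH2:4]=[CH2:3]`, `[H][H]` and `COC[CH:7]=[O:1]`. Reading them against the reactant gives the list of changes. C3-O1 breaks, C4-H4 breaks and C7-H7 breaks, while H4-H7 forms. C4-C3 rises to a double bond in the alkene, and O1-C7 rises to a double bond in the aldehyde. The atoms H4, C4, C3, O1, C7 and H7 make up a ring of six in the transition state.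

Several things are open. How do the two bonds to hydrogen stand when the carbon-oxygen bond is stretched? Do those two bonds change together or one after the other? Where on the path does the transition state lie, and how high is it?

Two conventions come in ahead of any value. On the measures of bonding, the bond orders are of Wiberg's kind, in the IAO basis and the charges are IAO charges. On the energies, unless something else is named, an energy here is an electronic energy at B3LYP-D3(BJ)/def2-SVP in the gas phase, and a barrier is counted from the minimum at the reactant end of the path.

The place to look at is the middle of the path, where the two hydrogens have come close to each other and all four bonds of the list can be read side by side. In the calculation, 49% into the stretch of the path in which the bonds change, the electronic energy at B3LYP-D3(BJ)/def2-SVP in the gas phase stands at 68.1 kcal/mol above the minimum at the reactant end of the path; H4-H7 is 1.08 Å long (bond order 0.27), C4-H4 is 1.32 Å long (0.59), C3-O1 is 2.11 Å long (0.47), C7-H7 is 1.34 Å long (0.58).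

What of the two carbon-hydrogen bonds, one on the methyl end and one next to the oxygen? The calculation answers that along the path C4-H4 and C7-H7 change together.

Where does the top of the path lie? According to the calculation, the transition state comes at 58% of the stretch of the path in which the bonds change. As to its character, judged by how far the bond changes have come, the transition state is late.

How high is that top? For the path itself the calculation gives a barrier of 71.9 kcal/mol in electronic energy above the minimum at the reactant end of the path at B3LYP-D3(BJ)/def2-SVP in the gas phase. A single-point energy on the same geometries gives a barrier of 78.7 kcal/mol in electronic energy above the minimum at the reactant end of the path at ωB97M-V/def2-TZVP//B3LYP-D3(BJ)/def2-SVP in the gas phase.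

Is there any resting place on the way across? The calculation finds that the path has a single stage.

What remains is the product end, where the thing to look at is the distance of the new dihydrogen from its two former carbons and of the alkene carbon C3 from the aldehyde oxygen O1. There, 99% into the stretch of the path in which the bonds change, the electronic energy at B3LYP-D3(BJ)/def2-SVP in the gas phase stands at 56.5 kcal/mol above the minimum at the reactant end of the path; H4-H7 is 0.76 Å long (bond order 0.91), C4-H4 is 1.97 Å long (0.05), C3-O1 is 2.33 Å long (0.05), C7-H7 is 2.17 Å long (0.03).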